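`CC[c:1]1[n:5][n:9](C)[c:8](=O)[o:3]1`

Two bonds to look at, C1-O3 and N9-C8: do they have to be made or broken in `CC[c:1]1[n:5][n:9](C)[c:8](=O)[o:3]1>>CC[C:1]#[N+:5][N-:9]C.O=[C:8]=[O:3]`?

The step drawn here, read from left to right, is a loss of carbon dioxide from a 1,3,4-oxadiazol-2(3H)-one to a nitrile imine.

Both are broken, and the product side has no bond between a new pair of atoms. What is the reactant? It is a five-membered ring of two carbons, two nitrogens and one oxygen. C1 carries the ethyl group and is bonded to N5 and O3. N5 is bonded to N9. N9 carries the methyl group and is bonded to C8. C8 carries a carbonyl oxygen outside the ring and is bonded to O3. What stands on the product side? Two separate molecules. One is carbon dioxide, where C8 holds O3 and the former carbonyl oxygen, and C8-O3 rises to a double bond. The other is an open chain, the nitrile imine: C1 with its ethyl group, C1-N5 drawn as a triple bond, N5 with a formal positive charge, and N9 with its methyl group and a formal negative charge.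

A reaction energy is the difference between the separate, relaxed molecules of the two sides; the energies are electronic, in the gas phase; one set of geometries, optimised at B3LYP-D3(BJ)/def2-SVP, serves both levels.

At B3LYP/def2-SVP this step's reaction energy is 46.1 kcal/mol; at B3LYP-D3(BJ)/def2-SVP it is 50.0 kcal/mol, a shift of +3.9 kcal/mol.

For this class (111 counted steps), the shift has its median at +4.6 kcal/mol; +3.9 kcal/mol to +5.1 kcal/mol holds eight of ten; this step is among those counted and lies at the lower end of that span.

For a further step of this class, add 4.6 kcal/mol to the value at B3LYP/def2-SVP, and the result estimates that step's reaction energy at B3LYP-D3(BJ)/def2-SVP, allowing 0.7 kcal/mol (how far that span reaches from its median); the margin tells how well the one level can stand in for the other in this class, not how accurate either is.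

Applied to this step, the rule turns 46.1 kcal/mol into 50.7 kcal/mol (plus 4.6 kcal/mol), where B3LYP-D3(BJ)/def2-SVP gives 50.0 kcal/mol; the two values lie 0.7 kcal/mol apart, inside the margin.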